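Student: What happens along the path of `N#CC[N:6]=[N+:3]=[N-:7].c1cc([C:9]#[CH:1])co1>>N#CC[n:6]1[n:3][n:7][cH:1][c:9]1-c1ccoc1`?

Tutor: Start with the bonds that have to be made. N6-C9 forms and N7-C1 forms, and both are new in the product. N6 is the azide nitrogen that carries the methylene group, and that methylene group bears the cyano group. N3 stands in the middle of the chain with a formal positive charge, and N7 stands at the outer end with a formal negative charge. On the alkyne, C9 carries the oxygen-containing five-membered ring and C1 carries a hydrogen. As drawn, no bond has to break outright: N6 stays joined to N3, N3 stays joined to N7, and C9 stays joined to C1. The triple bond between C9 and C1 in the alkyne is a ring bond in the product. N6, N3, N7, C1 and C9 make up the five-membered ring of the product, so the azide chain and the alkyne carbons share one ring there. The cyano group and the oxygen-containing ring are drawn alike on both sides.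

The step drawn here, read from left to right, is a 1,3-dipolar cycloaddition of an azide to an alkyne.

Now we can walk the path from the reactant end. Throughout, energies are given in electronic energy at B3LYP-D3(BJ)/def2-SVP in the gas phase and a barrier is counted from the complex of the two partners, unless something else is named. Likewise, bond orders are Wiberg bond orders in the IAO basis.

Watch the atom pairs N6-C9 and N7-C1: at 24% of the stretch of the path in which the bonds change, the electronic energy at B3LYP-D3(BJ)/def2-SVP in the gas phase is 18.9 kcal/mol above the complex of the two partners, with N6-C9 at 2.29 Å (bond order 0.20), N7-C1 at 2.18 Å (0.28).

Where does the transition state lie? 28% of the stretch of the path in which the bonds change lies before the transition state.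

How far have the bond changes come there? Judged by how far the bond changes have come at the transition state, 22% on average (under 40% early, over 60% late), the transition state is early; the per cent of the stretch says where it lies on the way, which is another measure.

How high is that saddle point? The calculation gives a 19.1 kcal/mol barrier in electronic energy above the complex of the two partners at B3LYP-D3(BJ)/def2-SVP in the gas phase, and beside it stands a 23.4 kcal/mol barrier in electronic energy above the complex of the two partners at ωB97M-V/def2-TZVP//B3LYP-D3(BJ)/def2-SVP in the gas phase.

The path has a single stage.

And what has become of N6-C9 and N7-C1 at the close of that stretch? At 100% of the stretch of the path in which the bonds change, the electronic energy at B3LYP-D3(BJ)/def2-SVP in the gas phase is 55.0 kcal/mol below the complex of the two partners, with N6-C9 at 1.44 Å (bond order 1.15), N7-C1 at 1.38 Å (1.29).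

At 100% of that stretch the path is not yet at its end: the energy there lies 11.1 kcal/mol above the minimum at the product end of the path. The step has a reaction energy that comes to -66.1 kcal/mol in electronic energy between the minima at the two ends of the path at B3LYP-D3(BJ)/def2-SVP in the gas phase.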